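`C1CC1[C:9]([CH:3]=[CH2:2])=[CH2:6].O=C[CH:7]=[CH2:5]`

Let us start with the bonds. C2-C5 forms and C6-C7 forms, and these two new bonds join the diene `[CH2:2]=[CH:3][C:9](=[CH2:6])C1CC1` to its partner `[CH2:5]=[CH:7]C=O`. C2-C3 drops to a single bond, C9-C6 drops to a single bond, C5-C7 drops to a single bond, and C3-C9 rises to a double bond. The product is `O=C[C@@H]1CCC=C(C2CC2)C1`. At the transition state the reacting atoms form a ring of six atoms, endo, with the diene s-cis.

How high is the barrier? And is there only one number that answers that? You need a convention before any number means anything. Here, energies are given in electronic energy at ωB97M-V/def2-TZVP//B3LYP-D3(BJ)/def2-SVP in the gas phase, unless something else is named, and a barrier is counted from the separated molecules.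

In that convention the saddle point has a barrier of 16.0 kcal/mol in electronic energy above the separated molecules at ωB97M-V/def2-TZVP//B3LYP-D3(BJ)/def2-SVP in the gas phase.

Now we go through the kinds of energy in turn. What is zero-point energy? It is the vibrational energy that a molecule keeps even in its lowest vibrational state. With it you get a barrier of 18.1 kcal/mol in electronic energy with zero-point energy above the separated molecules at ωB97M-V/def2-TZVP//B3LYP-D3(BJ)/def2-SVP in the gas phase. Next comes a barrier of 17.1 kcal/mol in enthalpy above the separated molecules at ωB97M-V/def2-TZVP//B3LYP-D3(BJ)/def2-SVP in the gas phase. What about free energy? The computed value is a barrier of 31.2 kcal/mol in free energy (harmonic, 1 atm) above the separated molecules at ωB97M-V/def2-TZVP//B3LYP-D3(BJ)/def2-SVP in the gas phase. Treat the low modes differently and you find a barrier of 31.6 kcal/mol in free energy (low modes after Grimme, 1 atm) above the separated molecules at ωB97M-V/def2-TZVP//B3LYP-D3(BJ)/def2-SVP in the gas phase. Change the standard state and the harmonic value becomes a barrier of 29.3 kcal/mol in free energy (harmonic, 1 M) above the separated molecules at ωB97M-V/def2-TZVP//B3LYP-D3(BJ)/def2-SVP in the gas phase.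

Now hold the geometries and change the level. What does each one give? Side by side, keeping the structures of the saddle point and of the minima on both sides as B3LYP-D3(BJ)/def2-SVP gave them, the barrier in electronic energy above the separated molecules in the gas phase is 8.0 kcal/mol at B3LYP-D3(BJ)/def2-SVP, 7.9 kcal/mol at B3LYP-D3(BJ)/6-31G(d), 13.4 kcal/mol at M06-2X/6-311+G(d,p), 15.4 kcal/mol at ωB97X-D/6-311+G(d,p) and 16.0 kcal/mol at ωB97M-V/def2-TZVP. Against the level of the geometry, going from B3LYP-D3(BJ)/def2-SVP to M06-2X/6-311+G(d,p)//B3LYP-D3(BJ)/def2-SVP, in electronic energy in the gas phase, raises the barrier, counted from the separated molecules, by 5.4 kcal/mol. Likewise, going from B3LYP-D3(BJ)/def2-SVP to ωB97X-D/6-311+G(d,p)//B3LYP-D3(BJ)/def2-SVP, in electronic energy in the gas phase, raises the barrier, counted from the separated molecules, by 7.5 kcal/mol.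

What does a surrounding medium do to this saddle point? For acetonitrile, going from the gas phase to the SMD (solvation model based on density) continuum model of acetonitrile at B3LYP-D3(BJ)/def2-SVP, in electronic energy, moves the barrier, counted from the separated molecules, by 0.0 kcal/mol, which counts as about the same. For toluene, going from the gas phase to the SMD (solvation model based on density) continuum model of toluene at B3LYP-D3(BJ)/def2-SVP, in electronic energy, moves the barrier, counted from the separated molecules, by 0.3 kcal/mol, which counts as about the same.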